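`COC(=O)[C@H:3]1O[CH2:1][CH:7]=[CH:6]1`

The methyl ester group sits directly on C3 of `COC(=O)[C@H:3]1O[CH2:1][CH:7]=[CH:6]1`, a ring of four carbons and one oxygen. C3 also carries the ring oxygen, C6 and a single hydrogen, H3, and it is a stereocentre as drawn. The ring oxygen links C3 to C1, a methylene carbon with two hydrogens, of which H1 is the reacting one. The remaining two ring atoms, C6 and C7, are joined by the ring's double bond, and each carries one hydrogen; C6 is bonded to C3, and C7 is bonded to C1. The whole step as drawn is `COC(=O)[C@H:3]1O[CH2:1][CH:7]=[CH:6]1>>COC(=O)[c:3]1o[cH:1][cH:7][cH:6]1.[H][H]`. As drawn, from left to right, this step is a loss of dihydrogen from a five-membered ring (a 1,4-elimination across the ring).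

Two carbon-hydrogen bonds break: H3-C3 and C1-H1. One bond forms, H3-H1, and this new bond makes up the dihydrogen molecule, `[H][H]`. The other changes lie in the carbon framework of the ring. C3-C6 gains double-bond character, C7-C1 gains double-bond character, and C6-C7 drops to a single bond. No bond of the ester group changes, and the ring oxygen keeps its bonds to C3 and C1. The second hydrogen on C1 stays in place. What is new in `COC(=O)[c:3]1[cH:6][cH:7][cH:1]o1` is a furan ring with two carbon-carbon double bonds: C3 now bears the ester group and no hydrogen, and is no longer a stereocentre, while C1 bears one hydrogen.

Counted from the reactant at its lowest located minimum; in this class one molecule passes through the saddle point; all at B3LYP-D3(BJ)/def2-SVP in the gas phase, the geometries and harmonic frequencies too. Vibrations keep half a quantum each even at absolute zero: the zero-point energy; its change on the way to the saddle point goes into the barrier. In electronic energy 49.9 kcal/mol, with zero-point energy 45.2 kcal/mol: this reaction's correction comes to -4.7 kcal/mol. 159 reactions counted for the class: a median correction of -4.6 kcal/mol, four in five between -5.1 kcal/mol and -4.5 kcal/mol. What to try on a further reaction of the class: take off 4.6 kcal/mol, allow a margin of 0.5 kcal/mol; at least four cases in five stayed inside that. Here: 49.9 kcal/mol less 4.6 kcal/mol leaves 45.3 kcal/mol, against 45.2 kcal/mol computed: 0.1 kcal/mol apart, inside the margin.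

How often such an estimate holds was counted on some computed cases of the class; for further cases it may hold less often.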